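The bonds to be made and broken carry their atom labels in the reaction `C[C:3](=O)[C:7](=[O:6])[C:8](N)=O>>[O+:6]#[C-:7].C[C:3](=O)[C:8](N)=O`. A carbon-carbon bond forms, two carbon-carbon bonds break and a carbon-oxygen double bond becomes a triple bond: this step and the other members of its class, steps that start from one molecule, taken from two public data sets and computed anew, share this pattern of bonds. For the class it counts which bonds change and which of them share an atom, nothing else in the molecule; no member has more than 10 non-hydrogen atoms. The reactant `C[C:3](=O)[C:7](=[O:6])[C:8](N)=O` is an open chain of four carbons, three oxygens and one nitrogen, with no ring as drawn. At its centre stand three adjacent carbonyl carbons, C3, C7 and C8, each doubly bonded to an oxygen of its own, and none of the three bears a hydrogen. C3 is a ketone carbon with a methyl group on it. C7, the middle carbon, is also a ketone carbon; its oxygen is O6, and its two other neighbours are C3 and C8. C8 is the carbon of a primary amide group and bears an amino group as well as its oxygen. C7-C3 breaks and C7-C8 breaks, and these two losses take C7 and O6 out of the chain as one unit. C7-O6 rises to a triple bond, which gives carbon monoxide, `[C-:7]#[O+:6]`, drawn with a formal negative charge on C7 and a formal positive charge on O6. C8-C3 forms and is the new bond of the second product, the keto amide `C[C:3](=O)[C:8](N)=O`, in which the ketone carbon C3 is directly bonded to the amide carbon C8. At the saddle point three of the four labelled atoms form a ring, and the other labelled atom lies outside it. The two barriers told here count from the minimum at the reactant end of the path; in this class one molecule passes through the saddle point; all at B3LYP-D3(BJ)/def2-SVP, geometries and harmonic frequencies too, as an ideal gas at 298.15 K and 1 atm. A free energy of activation holds more than the electronic barrier: the changes in zero-point energy and thermal enthalpy, and the entropy change times minus the temperature. In electronic energy the barrier is 47.1 kcal/mol, in free energy 46.0 kcal/mol: this step's correction comes to -1.1 kcal/mol. Among 36 steps of this class the correction runs from -4.4 kcal/mol to -2.2 kcal/mol in four cases of five, with -3.1 kcal/mol as its median; the step told here lies over that range. The rule to carry over: electronic barrier less 3.1 kcal/mol gives the barrier in free energy, within 1.3 kcal/mol for at least four in five counted steps. The rule's answer for this step is 44.0 kcal/mol, the calculated barrier 46.0 kcal/mol; they part by 2.0 kcal/mol: outside the margin.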